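Around the reacting atoms in `C[C:9](=O)[O:5]/[CH:7]=[C:8](/c1ccccn1)[C:3](C)=[O:4]>>C[C:9](=O)[O:4]/[C:3](C)=[C:8](/c1ccccn1)[CH:7]=[O:5]`, as drawn: an acetyl group on O5, a pyridine ring on C8, a methyl group on C3. The step drawn here, read from left to right, is a 1,5-shift of an acyl group between the two oxygens of an enol ester of a 1,3-dicarbonyl compound.

Reactant, piece by piece. C7 carries one hydrogen and O5, and a double bond joins it to C8. C8 is the middle carbon of the chain: besides C7 it holds C3 and the pyridine ring, attached through the ring carbon next to the ring nitrogen. C3 is a ketone carbon, with its methyl group and a double bond to O4. O5 is the ester oxygen, single-bonded to C7 and to C9. C9 is the acyl carbon, holding a methyl group and its own carbonyl oxygen. The molecule is an enol acetate at one end of the chain and a methyl ketone at the other. The double bond is drawn with O5 and C3 cis, and the pyridine ring trans to O5. The chain O5, C7, C8, C3, O4 links the two oxygens, and C9 is bonded to O5 alone.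

Now the changes. O4-C9 forms and O5-C9 breaks. Along the chain, C3-C8 rises to a double bond, C7-O5 rises to a double bond, O4-C3 drops to a single bond and C8-C7 drops to a single bond. The methyl group and carbonyl oxygen on C9 stay as drawn, and so do the pyridine ring and the hydrogen on C7.

New in the product: C7 is an aldehyde carbon, O4 bears the acetyl group, and C3 is now the enol ester carbon, with O4 and C7 drawn cis across its double bond to C8.

Counted from the reactant at its lowest located minimum; in this class one molecule passes through the saddle point; all at B3LYP-D3(BJ)/def2-SVP in the gas phase, the geometries and harmonic frequencies too. Added here is the change in zero-point energy, the energy that a molecule's vibrations keep even at absolute zero. This reaction's barrier: 15.4 kcal/mol in electronic energy, 14.7 kcal/mol with zero-point energy; the correction is -0.7 kcal/mol. 213 reactions counted for the class: a median correction of -0.5 kcal/mol, four in five between -0.9 kcal/mol and -0.3 kcal/mol. Taking 0.5 kcal/mol off the electronic barrier of each of these reactions gave the one with zero-point energy to within 0.4 kcal/mol in at least four cases in five: the margin to keep. Here: 15.4 kcal/mol less 0.5 kcal/mol leaves 14.9 kcal/mol, against 14.7 kcal/mol computed: 0.2 kcal/mol apart, inside the margin.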